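Which bonds does the step `CCC(=O)/[C:5]([CH3:7])=[CH:1]/[C:2](C)=[O:9]>>CCC(=O)[C:5](=[CH2:7])/[CH:1]=[C:2](/C)[OH:9]` make and break, and what stands at its reacting atoms?

A propanoyl group sits on C5, and a methyl group sits on C2. O9 is the carbonyl oxygen on C2. C7 is the carbon of a further methyl group, and H7 is one of its three hydrogens. The reactant `CCC(=O)/[C:5]([CH3:7])=[CH:1]/[C:2](C)=[O:9]` is a diketone, with the double bond C5-C1 between its two carbonyl groups. The product `[CH2:7]=[C:5](/[CH:1]=[C:2](/C)[OH:9])C(=O)CC` is a dienol, with a methylene end at C7 and a hydroxyl group at C2, and its one remaining carbonyl group is that of the propanoyl group.

The step drawn here, read from left to right, is a [1,5] sigmatropic shift of hydrogen from a methyl group, cis to the carbonyl group, to the oxygen of an enone or enal, giving a dienol.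

The atoms C7, C5, C1, C2 and O9 form an unbranched chain, with C7 at one end and O9 at the other. On the reactant side H7 is bonded to C7, and on the product side it is bonded to O9. One bond is new, H7-O9, and one is gone, H7-C7. Along the chain, C7-C5 rises to a double bond and C1-C2 rises to a double bond. C5-C1 drops to a single bond, and C2-O9 drops to a single bond. C7 holds two hydrogens on the product side, and O9 holds one.

For both reaction energies the reactant side's energy is taken off the product side's: a difference between the reactant and the product, each at its lowest located minimum; the class is one in which one molecule becomes another; geometries, harmonic frequencies and energies are all computed at B3LYP-D3(BJ)/def2-SVP in the gas phase. This step has an electronic reaction energy of 3.4 kcal/mol; with zero-point energy it stands at 4.6 kcal/mol: a correction of +1.2 kcal/mol. Every vibration keeps some energy even at absolute zero, its zero-point energy; the number of molecules stays the same, so no free motion is traded for vibration: the correction comes from vibrations that have grown stiffer or softer. Across all classes, over 14,077 computed steps in which one molecule becomes another (none larger than 26 non-hydrogen atoms), the corrections centre on a median of 0.0 kcal/mol, with four in five between -0.9 kcal/mol and +1.8 kcal/mol; for a step whose class is not counted, that gives: the electronic reaction energy as it stands, margin 1.8 kcal/mol. For the 153 steps counted in this class alone the correction has a median of +0.8 kcal/mol and spans +0.5 kcal/mol to +1.0 kcal/mol in four cases of five; the step told here stands over that range. On a further step of the class the estimate of the reaction energy with zero-point energy is its electronic reaction energy plus 0.8 kcal/mol, give or take 0.3 kcal/mol (how far that range reaches from its median); the two margins come from how far the corrections scatter; the error of the level itself is in neither. Worked on this step, the rule by the count of molecules keeps 3.4 kcal/mol; computed: 4.6 kcal/mol; 1.2 kcal/mol apart, inside the count's margin of 1.8 kcal/mol. By the class's median, 3.4 kcal/mol plus 0.8 kcal/mol, the estimate for this step is 4.2 kcal/mol: a gap of 0.4 kcal/mol to the computed 4.6 kcal/mol, outside the class's margin of 0.3 kcal/mol; on this step the class's rule is the closer of the two.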